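The forecaster thought at once of the silyl group and of the ring carbon holding it. The step as drawn is `Clc1cccc([C:1]2=[CH:5][CH:4]=[CH:9][C@H:6]2[SiH3:8])c1>>Clc1cccc([C@@:1]2([SiH3:8])[CH:6]=[CH:9][CH:4]=[CH:5]2)c1`. The ring has five carbons. In the reactant C6 bears the silyl group and a hydrogen, while C1 bears the chlorophenyl ring and a double bond to C5. In the product C1 bears both the silyl group and the chlorophenyl ring. Si8-C1 forms and Si8-C6 breaks. C6-C9 and C5-C4 each rise to a double bond, and C1-C5 and C4-C9 each drop to a single bond. The step drawn here, read from left to right, is a [1,5]-sigmatropic shift of a silyl group around a cyclopentadiene ring.

What should the shift cost? The forecaster reasoned that large and polarizable silicon with a low-lying empty orbital should bridge two carbons comfortably. It argued that a shift through such a bridge should come easily. The forecaster reasoned that the aryl group on C1 would lose its conjugation with the diene in the product. It thought that this loss and the quaternary centre at C1 would add to the barrier.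

Where should the saddle point lie along the path? The product should lie above the reactant, and the step should be endothermic. The forecaster reasoned that an endothermic step would shift the transition state toward the product side. It expected a late transition state. It also expected Si8-C1 to be shorter than Si8-C6 at that point.

Now to the calculation, and to the geometry of the saddle point, which has a single imaginary frequency of 331i cm-1. The silicon sets out from C6, with Si8-C6 measuring 1.92 Å at the reactant end of the path. The optimised saddle point has Si8-C6 measuring 2.18 Å at the transition state. For the breaking bond, the forecast of 2.30 Å for Si8-C6 is 0.12 Å longer than the calculated value and counts as a hit.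

What of the new bond on the other side? Its final value is Si8-C1 measuring 1.95 Å at the product end of the path. At the saddle point the calculation has Si8-C1 measuring 2.16 Å at the transition state. The forecast of 2.22 Å for Si8-C1 is 0.06 Å longer than the calculated value and counts as a hit. Setting the two contacts side by side, Si8-C1 at the transition state, 2.16 Å, and Si8-C6, 2.18 Å, are about the same.

How far have the bonds come, judged by their orders? For this question, the bond orders are of Wiberg's kind, in the IAO basis and the charges are IAO charges, at B3LYP-D3(BJ)/def2-SVP. The two bonds to silicon show an Si8-C1 bond order of 0.41 at the transition state and an Si8-C6 bond order of 0.40. The ring bonds bound for double-bond character show a C6-C9 bond order of 1.37 and a C5-C4 bond order of 1.47. The two ring bonds bound for single-bond character show a C1-C5 bond order of 1.28 and a C4-C9 bond order of 1.42. Si8-C1 has covered 53% of the way to its product bond order, and Si8-C6 has covered 54% of the way to its product bond order. On average the two forming and breaking bonds stand at 53% of their change in bond order. Concerning the place of the saddle point along the path, the blind forecast that the transition state would be late does not hold: this is a central transition state. Along the path the bonds change in one stage.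

How is charge shared among the three atoms of the shift? Silicon has 0.65 e on Si8 at the reactant end of the path and 0.69 e on Si8 at the transition state. The carbon that gives it up has -0.36 e on C6 at the reactant end of the path and -0.24 e on C6 at the transition state. The carbon that receives it has -0.01 e on C1 at the reactant end of the path and -0.10 e on C1 at the transition state.

What remains is the energy of the step. Energies are given in electronic energy at PBE0-D3(BJ)/def2-SVP//B3LYP-D3(BJ)/def2-SVP in the gas phase, unless something else is named, and a barrier is counted from the minimum at the reactant end of the path. Between the two ends of the step the calculation places a reaction energy of 7.3 kcal/mol in electronic energy between the minima at the two ends of the path at PBE0-D3(BJ)/def2-SVP//B3LYP-D3(BJ)/def2-SVP in the gas phase.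

Does the medium matter for the climb? Going from the gas phase to the SMD (solvation model based on density) continuum model of acetonitrile at B3LYP-D3(BJ)/def2-SVP, in electronic energy, moves the barrier, counted from the reactant at its lowest located minimum, by 0.2 kcal/mol, which counts as about the same. Likewise, going from the gas phase to the SMD (solvation model based on density) continuum model of toluene at B3LYP-D3(BJ)/def2-SVP, in electronic energy, moves the barrier, counted from the reactant at its lowest located minimum, by 0.2 kcal/mol, which counts as about the same.

And the choice of functional? With the saddle point and the minima on both sides kept as optimised at B3LYP-D3(BJ)/def2-SVP, the barrier in electronic energy above the minimum at the reactant end of the path in the gas phase comes to 17.2 kcal/mol at B3LYP-D3(BJ)/def2-SVP, 17.4 kcal/mol at B3LYP-D3(BJ)/6-31G(d), 14.6 kcal/mol at ωB97M-V/def2-TZVP, 16.6 kcal/mol at ωB97X-D/def2-SVP and 14.6 kcal/mol at PBE0-D3(BJ)/def2-SVP. The blind forecast of 16.0 kcal/mol for the barrier in electronic energy above the minimum at the reactant end of the path at PBE0-D3(BJ)/def2-SVP//B3LYP-D3(BJ)/def2-SVP in the gas phase lies 1.4 kcal/mol over the calculated value and counts as a hit.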